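`[N:7]1([C:1](=[O:3])[c:5]2c(OC)cc(OC)c[cH:4]2)[C@:6]2(CC[C@@H](C(C)(C)C)CC2)C(N(C([CH2:2]1)=O)C1CCCCC1)=O`

On the carbonyl side of C1-N7 we find C5, a carbon of a benzene ring. The ring carbon on one side of C5 carries a methoxy group, C4 on the other side carries hydrogen, and a second methoxy group sits opposite C5. On the nitrogen side, N7 belongs to a six-membered ring and holds C2, a methylene, and C6, a spiro carbon shared with a cyclohexane that bears a tertiary butyl group. The ring around N7 also contains an imide nitrogen with a cyclohexyl group on it. We put the whole thing on the board: `[N:7]1([C:1](=[O:3])[c:5]2c(OC)cc(OC)c[cH:4]2)[C@:6]2(CC[C@@H](C(C)(C)C)CC2)C(N(C([CH2:2]1)=O)C1CCCCC1)=O`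

What happens here is a turn about the bond from carbon to nitrogen in a tertiary amide. We take O3 as our reference mark for everything that follows. Both geometries and energies were obtained with OrbMol v2, a neural network potential.

We write our questions beside the drawing. Which neighbour of N7 faces O3 at each end? How far does C1-N7 stretch at the top? What happens to the geometry at N7? Does the benzene ring stay still while the amide turns? What does the climb cost?

We begin with the sides. Before the turn C6 stands on the side of O3, and after the turn C2 does. At the saddle point the torsion O3-C1-N7-C2 comes to 62°; it is about 135° before the turn and about -20° after the turn. The torsion angle O3-C1-N7-C6 passes from about -5° through -64° at the transition state to about 175°. At the saddle point C6 and C2 straddle the carbonyl plane and lean toward O3.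

Now we go to the second and third questions. C1-N7 reads 1.44 Å at the saddle point, against 1.39 Å before the turn and 1.38 Å after the turn. The total of the bond angles around N7 is 347° before the turn, about 335° at the transition state and 358° after the turn.

We move our attention to the benzene ring. A turn about C5-C1 comes with the motion. The twist about C5-C1 (zero when flat) is about 35° before the turn, about 20° in the transition structure and about 80° after the turn. C1-C5 runs from 1.50 Å before the turn to 1.48 Å at the saddle and to 1.50 Å after the turn. OrbMol v2 imitates ωB97M-V with def2-TZVPD.

That leaves the last question on our board. Energies are gas-phase electronic energy, measured from the starting minimum. The turn costs us a barrier of 8.0 kcal/mol. The path was traced from one starting conformer. The step ends 2.0 kcal/mol above its start, and we are left with a barrier of 6.0 kcal/mol for the way back. Only one of the two ways over the top was computed.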